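What changes when this diazo compound meets this thiocarbonyl compound, and what should I allow for on the barrier of the step?

Let us begin with the groups on the reacting atoms, which you can read straight from the reaction as drawn: `CC(=O)[CH:8]=[N+:3]=[N-:4].C[CH:1]=[S:6]>>CC(=O)[C@H:8]1[N:3]=[N:4][C@H:1](C)[S:6]1`. As drawn, from left to right, this step is a 1,3-dipolar cycloaddition of a diazo compound to a thiocarbonyl group.

Take the diazo compound. C8 carries an acetyl group and one hydrogen, and the carbonyl carbon of that group is bonded directly to C8. C8 is double-bonded to N3. N3 bears the formal positive charge and is double-bonded to N4, the end of the chain, which bears the formal negative charge. In the thiocarbonyl compound, C1 carries a methyl group and one hydrogen and is double-bonded to S6, and S6 bears no further group. Neither molecule contains a ring.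

Now pair up the ends of the two molecules. Two bonds form: C8-S6 forms between the diazo carbon and the sulfur, and N4-C1 forms between the end nitrogen and the thiocarbonyl carbon. C8-N3 drops to a single bond. S6-C1 drops to a single bond.

The product contains a new five-membered ring of one sulfur, two nitrogens and two carbons, and it carries no formal charges. N3 and N4 are drawn with a double bond between them in that ring. C8 now bears the acetyl group, its hydrogen, S6 and N3, while C1 bears the methyl group, its hydrogen, S6 and N4. Both carbons are drawn as stereocentres.

Electronic energies in the gas phase, barriers from the separated molecules; both levels on geometries from B3LYP-D3(BJ)/def2-SVP. 11.9 kcal/mol at B3LYP/def2-SVP, 4.8 kcal/mol at B3LYP-D3(BJ)/def2-SVP: this step's barrier moves by -7.1 kcal/mol between the two. Eight of ten of the 34 steps of its class computed alike show a move between -9.2 kcal/mol and -6.5 kcal/mol, with a median of -8.3 kcal/mol: this step lies inside that span. The barrier at B3LYP/def2-SVP with the class's median added came within 1.8 kcal/mol of the barrier at B3LYP-D3(BJ)/def2-SVP in eight of ten or more of these steps: allow for as much on a next step of the class. For this step the sum is 3.6 kcal/mol and the barrier at B3LYP-D3(BJ)/def2-SVP 4.8 kcal/mol: 1.2 kcal/mol apart, within the allowance; taken as it is, the barrier at B3LYP/def2-SVP misses that at B3LYP-D3(BJ)/def2-SVP by 7.1 kcal/mol; this step is one of the 34 steps counted.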